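Which bonds form and which break in the first reaction? `CC1(N)N[C:4](C)(C)[C:3]1(C)[OH:6]>>CC(N)(N[CH:4](C)C)[C:3](C)=[O:6]` Notes to self, reading the drawing left to right. The reactant is a four-membered ring made of three carbons and one nitrogen. C3 is a ring carbon that carries a methyl group and the hydroxyl group; the hydroxyl oxygen is O6 and its hydrogen is H6. C4 is the ring carbon next to C3. It carries two methyl groups, and its other ring neighbour is the nitrogen. The remaining ring carbon has no label. It carries a methyl group and an amino group and is bonded to both the ring nitrogen and C3.

The changes, bond by bond. C4-H6 forms. O6-H6 breaks. C4-C3 breaks, and with that the ring is open. C3-O6 rises to a double bond. The product is an open chain. C3 is now a ketone carbon that keeps its methyl group. C4 is now the middle carbon of an isopropyl group on the nitrogen, with the former H6 on it. The unlabelled carbon keeps its methyl group, its amino group, the nitrogen and C3. New at the end are a carbonyl group and a carbon-hydrogen bond; gone are the ring and the hydroxyl group. At the transition state H6, O6, C3 and C4 make up a ring of four atoms.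

Same question for the second reaction: which bonds form and which break? `N[C@H:10]([C:9]#[N:7])[CH2:14][CH2:13]O>>O[CH:13]=[CH2:14].N[CH:10]=[C:9]=[NH:7]` The reactant is an open chain. C10 is drawn as a stereocentre and carries an amino group, the cyano group made of C9 and N7, and the methylene carbon C14. C14 leads on to C13, which carries a hydroxyl group and the hydrogen H13.

The changes here. N7-H13 forms. C13-H13 breaks. C10-C14 breaks, and the chain is cut into two pieces. C14-C13 rises to a double bond. C10-C9 rises to a double bond. The bond C9-N7 is drawn triple on the left and double on the right. One product is a two-carbon alkene, C14 and C13, with the hydroxyl group on C13 untouched. The other product has C10, C9 and N7 in a row joined by two double bonds, with the amino group on C10 and the former H13 on N7. The stereocentre at C10 is gone. At the transition state H13, C13, C14, C10, C9 and N7 make up a ring of six atoms.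

Side by side, from the drawings alone. Alike: each starts from one molecule that holds an amino group and a hydroxyl group, each moves one hydrogen across a cyclic transition state, each has one bond that forms and two that break, and in each a carbon-carbon single bond is cut. Different: in one the hydrogen leaves oxygen and lands on carbon, in the other it leaves carbon and lands on nitrogen. One hydroxyl group is used up and turned into a carbonyl group, the other is a bystander. One reactant is a ring, the other a chain with a cyano group. The rings of reacting atoms have four and six members.

On the count of molecules and on the hydrogen, the second reaction's one reactant molecule ends as two molecules, the first reaction's stays one; in both a hydrogen is among the atoms whose bonds form or break. Much else differs too; see the paragraph above.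

Where does each barrier stand in each kind of energy? Each barrier is counted from the minimum at the reactant end of the path; all stand at ωB97M-V/def2-TZVP on geometries from B3LYP-D3(BJ)/def2-SVP in the gas phase. Temperature 298.15 K; zero-point and thermal terms from the frequencies at B3LYP-D3(BJ)/def2-SVP. The barrier of the first reaction, kind by kind, in kcal/mol: 74.7 (electronic energy), 70.5 (with zero-point energy), 70.6 (enthalpy), 70.4 (free energy, harmonic, 1 atm), 70.3 (free energy, low modes after Grimme, 1 M). The barrier of the second reaction, kind by kind, in kcal/mol: 74.3 (electronic energy), 68.8 (with zero-point energy), 68.8 (enthalpy), 69.0 (free energy, harmonic, 1 atm), 68.9 (free energy, low modes after Grimme, 1 M).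

What does the zero-point term do to each of them? In the calculation, adding zero-point energy moves the second reaction's barrier by -5.5 kcal/mol and the first reaction's by -4.2 kcal/mol: the second reaction's step is the lower by 1.3 kcal/mol. Next comes the step out of enthalpy: going from enthalpy to free energy (harmonic, 1 atm) moves the first reaction's barrier by -0.2 kcal/mol and the second's by +0.2 kcal/mol: about the same step in both.

How do the two zero-point steps sit among other computed reactions of their own type? Among the 5,363 computed reactions in which one molecule stays one the zero-point step has a median of -2.2 kcal/mol and its first and last tenth at -3.9 kcal/mol and -0.9 kcal/mol: the first reaction's, -4.2 kcal/mol, lies below the first. The second reaction's zero-point step, -5.5 kcal/mol, lies between the first and the last tenth of the 1,588 computed reactions in which one molecule ends as more: median -4.2 kcal/mol, first and last tenth -6.1 kcal/mol and -2.3 kcal/mol.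

What does the change of standard state do? Moving the standard state from 1 atm to 1 M leaves both free-energy barriers as they are: in each reaction one species goes in and one saddle point comes out.

Which of the two barriers ends up on top? At the two ends of the ladder, in electronic energy the two barriers lie within 1.0 kcal/mol of each other; in free energy (low modes after Grimme, 1 M) the first reaction's is the higher by 1.4 kcal/mol.

How common is this ordering of zero-point steps among pairs like this one? As in 73 of 100 pairs of this kind, the reaction whose molecule ends as more has the lower zero-point step.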